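`O=c1o[c:1](C(F)(F)F)[cH:7][cH:5][cH:3]1.FC(F)(F)[C:8]#[CH:9]`

Structures before anything else. C1 of the pyrone carries a trifluoromethyl group and is bonded to the ring oxygen; C3 carries one hydrogen and sits next to the carbonyl carbon. On the alkyne, C8 carries the other trifluoromethyl group and C9 carries a hydrogen. The reaction as drawn: `O=c1o[c:1](C(F)(F)F)[cH:7][cH:5][cH:3]1.FC(F)(F)[C:8]#[CH:9]>>O=C1O[C@:1]2(C(F)(F)F)[CH:7]=[CH:5][C@H:3]1[C:8](C(F)(F)F)=[CH:9]2`.

The step drawn here, read from left to right, is a Diels-Alder reaction of a 2-pyrone with an alkyne.

Two bonds form, C3-C8 and C1-C9, in the same step. C5-C7 rises to a double bond, while C3-C5 and C7-C1 each drop to a single bond and C8-C9 drops from a triple to a double bond. The ring oxygen and the carbonyl carbon end up as a bridge between C1 and C3.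

The forecaster reasoned that the ester and the trifluoromethyl group left the pyrone poor in electrons. It reasoned that the alkyne would be poor in electrons too. The forecaster concluded that neither partner could donate well into the other. It thought the pyrone would have to give up some delocalization on the way to the transition state. The forecaster assumed that an alkyne would react less readily than an alkene. It expected a barrier above that of a simple diene with a simple alkyne. For the overall energy, the forecaster reasoned that trading two pi bonds for two sigma bonds should release a lot of energy. It expected the lost delocalization, the bicyclic bridge and the quaternary centre to take back part of that gain. The forecaster expected a step clearly downhill but short of extremely exothermic.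

Time for the height of the barrier. The level is ωB97M-V/def2-TZVP//B3LYP-D3(BJ)/def2-SVP in the gas phase and the energies are given in electronic energy, unless something else is named; a barrier is counted from the separated molecules. The calculation arrives at a barrier of 19.7 kcal/mol in electronic energy above the separated molecules at ωB97M-V/def2-TZVP//B3LYP-D3(BJ)/def2-SVP in the gas phase. The blind forecast of 27.0 kcal/mol for the barrier in electronic energy above the separated molecules at ωB97M-V/def2-TZVP//B3LYP-D3(BJ)/def2-SVP in the gas phase was 7.3 kcal/mol too high.

Now I go through the kinds of energy. Zero-point energy comes next, with a barrier of 20.2 kcal/mol in electronic energy with zero-point energy above the separated molecules at ωB97M-V/def2-TZVP//B3LYP-D3(BJ)/def2-SVP in the gas phase. The enthalpy of activation is the enthalpy difference between the saddle point and the starting molecules, meaning the electronic energy plus the zero-point and thermal terms. Here that quantity comes out as a barrier of 19.8 kcal/mol in enthalpy above the separated molecules at ωB97M-V/def2-TZVP//B3LYP-D3(BJ)/def2-SVP in the gas phase. Free energy brings a barrier of 32.8 kcal/mol in free energy (harmonic, 1 atm) above the separated molecules at ωB97M-V/def2-TZVP//B3LYP-D3(BJ)/def2-SVP in the gas phase. The treatment of the low modes gives a barrier of 33.7 kcal/mol in free energy (low modes after Grimme, 1 atm) above the separated molecules at ωB97M-V/def2-TZVP//B3LYP-D3(BJ)/def2-SVP in the gas phase. Changing the standard state leaves a barrier of 31.8 kcal/mol in free energy (low modes after Grimme, 1 M) above the separated molecules at ωB97M-V/def2-TZVP//B3LYP-D3(BJ)/def2-SVP in the gas phase. Its harmonic counterpart is a barrier of 31.0 kcal/mol in free energy (harmonic, 1 M) above the separated molecules at ωB97M-V/def2-TZVP//B3LYP-D3(BJ)/def2-SVP in the gas phase.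

So far the zero has been the separated molecules. The same saddle point, seen from the minimum at the reactant end of the path, has a barrier of 24.6 kcal/mol in electronic energy above the complex of the two partners at ωB97M-V/def2-TZVP//B3LYP-D3(BJ)/def2-SVP in the gas phase. From that zero the free energy shows a barrier of 26.7 kcal/mol in free energy (low modes after Grimme, 1 atm) above the complex of the two partners at ωB97M-V/def2-TZVP//B3LYP-D3(BJ)/def2-SVP in the gas phase. Counted from the complex of the two partners the barrier in electronic energy at B3LYP-D3(BJ)/def2-SVP in the gas phase is 7.3 kcal/mol higher than counted from the separated molecules. One caution: in a basis of this size each partner borrows the other's basis functions once the two are close, which lowers the complex and the transition state by a few kcal/mol against the separated molecules (basis-set superposition).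

Now to where the step leads. The path ends with a reaction energy in electronic energy between the minima at the two ends of the path at ωB97M-V/def2-TZVP//B3LYP-D3(BJ)/def2-SVP in the gas phase that comes to -42.5 kcal/mol. The same minima give a reaction energy in electronic energy between the minima at the two ends of the path at B3LYP-D3(BJ)/def2-SVP in the gas phase that comes to -37.8 kcal/mol. The molecules themselves show a reaction energy in electronic energy between the separate, relaxed molecules of the two sides at ωB97M-V/def2-TZVP//B3LYP-D3(BJ)/def2-SVP in the gas phase that comes to -47.4 kcal/mol. The blind forecast of -22.0 kcal/mol for the reaction energy in electronic energy between the separate, relaxed molecules of the two sides at ωB97M-V/def2-TZVP//B3LYP-D3(BJ)/def2-SVP in the gas phase was 25.4 kcal/mol too high.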